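Look at the reaction as drawn: `c1cc(ccc1OC(=O)c1cc[c:7](c(N)c1)[O-:6])C=C.[CH2:2](C=C)[Br:8]>>c1c(ccc(C=C)c1)OC(=O)c1cc([c:7](cc1)[O:6][CH2:2]C=C)N.[Br-:8]`. What sits on the reacting atoms? O6 carries the negative charge and is bonded to the ring carbon C7. One ring carbon next to C7 bears an amino group, and the ring carbon across from C7 bears the ester group, whose oxygen links this ring to a second ring with a vinyl group. In the other reactant, C2 is a methylene carbon bonded to Br8 and to a vinyl group of its own. Compare the two sides: O6-C2 forms and C2-Br8 breaks. The step is a halide displacement at carbon by an aryloxide.

How high is the barrier of this step? Is it one number at all, and what do you have to name before you can quote it? To put a figure on it, note that the scale is gas-phase electronic energy, from the separate molecules, where nothing else is named. The origin of the energies and geometries is OrbMol v2, which is a neural network potential.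

On this convention, this step has a barrier that comes to 2.9 kcal/mol above the isolated molecules, in electronic energy. Now bring in the vibrations. In the treatment of low modes after Grimme, each vibration's entropy lies between that of a harmonic oscillator and that of a free rotor, the softer the vibration the closer to the rotor, while zero-point energy and enthalpy stay harmonic. What do you get now? The same saddle point shows a barrier that comes to 16.2 kcal/mol above the separate molecules, in free energy (298 K, 1 atm, low modes after Grimme). How far apart are the two kinds of energy? Free energy in place of electronic energy raises the barrier counted from the separated molecules by 13.3 kcal/mol. The path was traced from a single starting conformer.

Now the other question: from where do you count? Two partners offer two zeros. Back in electronic energy, the saddle point shows a barrier that comes to 14.3 kcal/mol above the two partners' complex, in electronic energy. How far apart do the two zeros lie? Counting from the complex of both partners instead of the separate molecules puts 11.4 kcal/mol on the electronic barrier. And in free energy? There the same saddle point shows a barrier that comes to 14.4 kcal/mol above the partners' complex, in free energy. The potential approximates ωB97M-V with def2-TZVPD.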